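`C[BH-:1](C)[N+:2](c1ccc(Cl)cc1)=[CH2:7]`

Which groups sit on the reacting atoms? Boron B1 carries two methyl groups, the hydrogen H1 and the nitrogen N2, and it bears a formal negative charge. N2 carries a para-chlorophenyl ring and a formal positive charge, and a double bond ties it to the methylene carbon C7. The reaction as drawn is `C[BH-:1](C)[N+:2](c1ccc(Cl)cc1)=[CH2:7]>>C[B:1](C)[N:2](c1ccc(Cl)cc1)[CH3:7]`.

What kind of step is this? The step drawn here, read from left to right, is a hydride shift from boron to carbon in the Lewis adduct of a borane and an imine. The step starts from the Lewis adduct of the borane and the imine, and the B-N bond stays; this calculation treats that adduct alone, in the gas phase. H1-C7 forms and B1-H1 breaks, and C7-N2 drops to a single bond.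

What should the step release? The forecaster reasoned that separated charges in an isolated molecule would be costly. It reasoned that the step would remove them. The forecaster judged that the lost carbon-nitrogen pi bond would be replaced by a boron-nitrogen pi bond of comparable strength, but was probably mistaken about the strength, since such a boron-nitrogen pi bond is usually much weaker. It also judged that the boron-hydrogen bond would be traded for a carbon-hydrogen bond of similar strength.

What should the climb cost? The forecaster pictured H1 bridging B1 and C7 at the transition state. It reasoned that bending H1 towards C7 and closing the angle at N2 would make up the cost. The forecaster thought the electronic part would be easy, since negatively charged boron should give up H1 readily and C7 should accept it.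

How high is the barrier in the calculation? Barriers are counted from the reactant at its lowest located minimum; unless something else is named they are given in electronic energy, in the gas phase, at ωB97M-V/def2-TZVP//B3LYP-D3(BJ)/def2-SVP. The calculation finds a 25.2 kcal/mol barrier in electronic energy above the reactant at its lowest located minimum at ωB97M-V/def2-TZVP//B3LYP-D3(BJ)/def2-SVP in the gas phase. The blind forecast of 17.0 kcal/mol for the barrier in electronic energy above the reactant at its lowest located minimum at ωB97M-V/def2-TZVP//B3LYP-D3(BJ)/def2-SVP in the gas phase was 8.2 kcal/mol too low.

Where else can the count begin? The minimum at the reactant end of the path is a starting point of its own, and from there the computed climb is a 24.2 kcal/mol barrier in electronic energy above the minimum at the reactant end of the path at ωB97M-V/def2-TZVP//B3LYP-D3(BJ)/def2-SVP in the gas phase.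

What does the level of theory do? Keeping the structures of the saddle point and of the minima on both sides as B3LYP-D3(BJ)/def2-SVP gave them, the barrier in electronic energy above the reactant at its lowest located minimum in the gas phase is 24.9 kcal/mol at B3LYP-D3(BJ)/def2-SVP, 25.3 kcal/mol at B3LYP-D3(BJ)/def2-TZVP, 23.9 kcal/mol at PBE0-D3(BJ)/def2-TZVP and 25.2 kcal/mol at ωB97M-V/def2-TZVP. Set against the level of the geometry, in electronic energy in the gas phase, the change from B3LYP-D3(BJ)/def2-SVP to B3LYP-D3(BJ)/def2-TZVP//B3LYP-D3(BJ)/def2-SVP moves the barrier, counted from the reactant at its lowest located minimum, by 0.4 kcal/mol, which counts as about the same. In electronic energy in the gas phase, the change from B3LYP-D3(BJ)/def2-SVP to PBE0-D3(BJ)/def2-TZVP//B3LYP-D3(BJ)/def2-SVP moves the barrier, counted from the reactant at its lowest located minimum, by 1.0 kcal/mol, which counts as about the same.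

Where does the step lead? The step ends on a -39.3 kcal/mol reaction energy in electronic energy between the minima at the two ends of the path at ωB97M-V/def2-TZVP//B3LYP-D3(BJ)/def2-SVP in the gas phase. The geometry's own level gives a -39.1 kcal/mol reaction energy in electronic energy between the minima at the two ends of the path at B3LYP-D3(BJ)/def2-SVP in the gas phase. The comparison of the two sides gives a -38.3 kcal/mol reaction energy in electronic energy between the separate, relaxed molecules of the two sides at ωB97M-V/def2-TZVP//B3LYP-D3(BJ)/def2-SVP in the gas phase. The blind forecast of -36.0 kcal/mol for the reaction energy in electronic energy between the separate, relaxed molecules of the two sides at ωB97M-V/def2-TZVP//B3LYP-D3(BJ)/def2-SVP in the gas phase was 2.3 kcal/mol too high.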